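The bonds to make and break can be read straight off the drawing: `[CH3:6][OH:8].C/[CH:2]=[N:7]/c1ccc(OC(F)(F)F)cc1>>[CH2:6]=[O:8].C[CH2:2][NH:7]c1ccc(OC(F)(F)F)cc1`. H6-C2 and H8-N7 form, H6-C6 and O8-H8 break. That makes two new bonds to hydrogen and two old ones lost, and all four involve the same two hydrogens, H6 and H8.

On the left stands the alcohol `[CH3:6][OH:8]`, with H6 on its carbon C6 and H8 on its oxygen O8. Beside it stands the imine `C/[CH:2]=[N:7]/c1ccc(OC(F)(F)F)cc1`, with a methyl group and one hydrogen on C2 and an aryl ring on N7. That ring is a six-membered benzene ring, and it carries the trifluoromethoxy group at the carbon across from the one bonded to N7.

Track H6: it leaves C6 and ends on C2. Track H8: it leaves O8 and ends on N7. So each hydrogen crosses from the alcohol side to the imine side, carbon to carbon and oxygen to nitrogen. C6-O8 rises to a double bond and C2-N7 drops to a single bond. What stands on the right is formaldehyde, `[CH2:6]=[O:8]`, and the secondary amine `C[CH2:2][NH:7]c1ccc(OC(F)(F)F)cc1`, where C2 carries the former H6 beside its original hydrogen and N7 carries the former H8 beside the aryl ring.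

I read this as a transfer of two hydrogens from an alcohol to an imine: the alcohol is oxidised and the imine is reduced, with no metal, no acid and no base in the drawing. The aryl ring and the trifluoromethoxy group come through untouched. So how high is the pass that carries H6 and H8 across?

No structure was relaxed in a solvent: each number there rests on single points at the gas-phase geometries and is set against the gas phase; energies are electronic, at B3LYP-D3(BJ)/def2-SVP, the barrier counted from the complex of the two partners; 0.5 kcal/mol or less counts as about the same. The calculation gives this step a barrier of 31.2 kcal/mol in the gas phase. The conductor-like model leaves the barrier unchanged to the tenth of a kcal/mol in acetonitrile and leaves it unchanged to the tenth of a kcal/mol in toluene: both count as about the same as in the gas phase. H8 and H6 start on two different atoms of the one molecule, O8 and C6. SMD lowers the barrier by 0.2 kcal/mol in acetonitrile and raises it by 0.2 kcal/mol in toluene: both count as about the same as in the gas phase. For each solvent the two continuum models, the conductor-like one and SMD, give barriers within 0.5 kcal/mol of each other. C2 and N7 are the two atoms of the imine that take up the hydrogens. Charges are IAO charges. The named atoms are the imine carbon C2 and nitrogen N7, the alcohol carbon C6 and oxygen O8, and the two hydrogens H8 and H6; at them H6-C2 and H8-N7 form, H6-C6 and O8-H8 break, C6-O8 rises to a double bond and C2-N7 drops to a single bond. At the transition state the named atoms bear 0.23 e less charge, signs aside, than at the reactant end of the path. In every 100 steps computed alike whose named atoms bear over 0.10 e less charge, signs aside, at the transition state, acetonitrile in the conductor-like model lowers the barrier in 31, raises it in 34 and leaves it about the same in 35: this step belongs to the 35 with about the same barrier; in SMD acetonitrile leaves this step's barrier about the same.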